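The groups on and next to the reacting atoms can be read off the structures as drawn: `[BH3-:7][NH3+:8].N#Cc1cccc([C:1](C(F)F)=[O:2])c1>>[BH2:7][NH2:8].N#Cc1cccc([C@H:1](C(F)F)[OH:2])c1`. As drawn, from left to right, this step is a transfer of two hydrogens from an amine borane to a carbonyl group. The amine borane `[BH3-:7][NH3+:8]` consists of a boron and a nitrogen joined to each other, with hydrogens as their sole other substituents. B7 bears three hydrogens, among them H7, and a formal negative charge. N8 also bears three hydrogens, among them H8, and a formal positive charge. The other reactant, `N#Cc1cccc([C:1](=[O:2])C(F)F)c1`, is a ketone. Its carbonyl carbon C1 is double-bonded to O2 and bears two further groups: a difluoromethyl group and a benzene ring. The cyano group stands on that ring, meta to the ring carbon bonded to C1. The carbon of the difluoromethyl group is bonded directly to C1 and holds two fluorine atoms and one hydrogen. O2 is bonded to C1 alone.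

Two bonds form between the two molecules, H7-C1 and H8-O2, and two bonds break, B7-H7 and H8-N8. H7 therefore passes from boron to carbon and H8 from nitrogen to oxygen, in the same step, while C1-O2 drops to a single bond. What is new in `N#Cc1cccc([C@@H:1]([OH:2])C(F)F)c1` is a stereocentre at C1, drawn in one configuration, where H7 now stands beside the difluoromethyl group, the benzene ring and O2, and a hydroxyl group made up of O2 and the former H8. The other product, `[BH2:7][NH2:8]`, has two hydrogens on each of B7 and N8 and carries no formal charges.

Counted from the complex of the two partners: electronic energies, gas phase, geometries from B3LYP-D3(BJ)/def2-SVP throughout. From the separated molecules this step's barrier at B3LYP-D3(BJ)/def2-SVP reads -4.3 kcal/mol: the minus sign means that the saddle point lies below them; they first bind to a complex 9.9 kcal/mol below them, and from that complex the barriers here are counted. Keep basis-set superposition in mind: with a double-zeta basis, partners that sit close use each other's basis functions, so the complex and the saddle point both come out a few kcal/mol too low relative to the separated molecules. Between B3LYP-D3(BJ)/def2-SVP and B3LYP-D3(BJ)/def2-TZVP this step's barrier moves by +1.2 kcal/mol: from 5.6 kcal/mol to 6.8 kcal/mol. Of its class 155 steps are computed alike: for them that move has a median of +1.4 kcal/mol, and eight of ten lie between +0.7 kcal/mol and +1.9 kcal/mol: this step lies inside that span. For a next step of this class computed alike: add the class's median to the barrier at B3LYP-D3(BJ)/def2-SVP and allow for 0.7 kcal/mol: in eight of ten or more of these steps the sum lay that near the barrier at B3LYP-D3(BJ)/def2-TZVP. For this step too the sum came within the allowance: 7.0 kcal/mol, 0.2 kcal/mol from its barrier at B3LYP-D3(BJ)/def2-TZVP; taken as it is, the barrier at B3LYP-D3(BJ)/def2-SVP misses that at B3LYP-D3(BJ)/def2-TZVP by 1.2 kcal/mol; this step is one of the 155 steps counted.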